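How far apart do two kinds of calculation place the barrier of this hydrogen shift, does the step go with its class, and what is to be allowed for on a next step of the class? An amino group on a ring carbon and, next to that carbon, a ring carbon bearing a single hydrogen are the reacting sites in `O=c1[nH]c([NH2:8])[cH:9]o1>>O=c1[nH]c([NH3+:8])[c-:9]o1`. What changes in this step is this: a hydrogen-nitrogen bond forms and a carbon-hydrogen bond breaks; the class of this step holds steps that start from one molecule, taken from two public data sets and computed anew, that share one pattern of such changes with it. The class takes in which changing bonds share an atom and leaves out all else in a structure; in size the members go up to 9 non-hydrogen atoms. The reactant, `[NH2:8]c1[cH:9]oc(=O)[nH]1`, is a five-membered ring of three carbons, one nitrogen and one oxygen. The amino nitrogen is N8, and the ring carbon next to its carbon is C9, which carries H9 and has the ring oxygen as its other ring neighbour. The carbon that bears N8 has the ring nitrogen, itself bearing a hydrogen, as its other ring neighbour. Between the ring nitrogen and the ring oxygen stands the carbonyl carbon, with its double bond to an oxygen outside the ring. N8 and C9 are two bonds apart, linked through the carbon that bears N8. In this step C9-H9 breaks and N8-H9 forms, with H9 passing from the ring carbon to the amino nitrogen. The product, `[NH3+:8]c1[c-:9]oc(=O)[nH]1`, has N8 bearing three hydrogens and a formal positive charge, and C9 bearing no hydrogen and a formal negative charge. Both barriers are electronic energies in the gas phase, counted from the minimum at the reactant end of the path, on geometries from B3LYP-D3(BJ)/def2-SVP. From M06-2X/def2-TZVP to ωB97M-V/def2-TZVP this step's barrier goes from 83.3 kcal/mol to 82.2 kcal/mol: by -1.1 kcal/mol. The 223 steps of its class computed alike show -1.2 kcal/mol in the median for that change, eight of ten between -2.5 kcal/mol and 0.0 kcal/mol: this step lies inside that span. The class's median move, -1.2 kcal/mol, is smaller than the allowance, so it is the allowance that counts; what carries over to a next step computed alike is the barrier at M06-2X/def2-TZVP plus the class's median, with an allowance of 1.3 kcal/mol, as an estimate of the barrier at ωB97M-V/def2-TZVP: in the class itself that held for eight of ten or more of the steps. If nothing is added, this step's barrier at M06-2X/def2-TZVP is 1.1 kcal/mol off the one at ωB97M-V/def2-TZVP; the sum with the median, 82.1 kcal/mol, is 0.1 kcal/mol off, within the allowance. This step is itself among the 223 steps counted.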